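`CS(=O)(=O)[C:8]([CH:1]=[CH2:6])=[CH2:7].Fc1cccc([CH:9]=[O:2])c1`

Bonds to make: C7-C9 and C6-O2, in `CS(=O)(=O)[C:8]([CH:1]=[CH2:6])=[CH2:7].Fc1cccc([CH:9]=[O:2])c1>>CS(=O)(=O)[C:8]1=[CH:1][CH2:6][O:2][C@H:9](c2cccc(F)c2)[CH2:7]1`. C7 is the methylene end on C8, and C8 carries the methylsulfonyl group. C6 is the methylene end on C1. C9 is the aldehyde carbon, and O2 is its oxygen. C9 also carries the fluorophenyl group. What has to break is double-bond character. C9-O2 drops to a single bond. C7-C8 drops to a single bond. C1-C6 drops to a single bond. C8-C1 rises to a double bond. I count the new ring in the product: C8, C1, C6, O2, C9, C7. That makes six atoms, one of them oxygen. The step drawn here, read from left to right, is a hetero-Diels-Alder reaction of a diene with a heterodienophile.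

Now I need the height of the pass. The transition state is exo, and its reacting atoms form a ring of six atoms. The saddle point and the minima on both sides were optimised at B3LYP-D3(BJ)/def2-SVP. Every other level is a single point on those structures. So I have three questions. How high is the barrier at each level? What reaction energy goes with each? How far does each single point stand from the geometry's own level?

Here the level is B3LYP-D3(BJ)/def2-SVP in the gas phase, energies are told in electronic energy and a barrier is measured from the separated molecules, save where something else is named. The calculation gives the step a 20.3 kcal/mol barrier at B3LYP-D3(BJ)/def2-SVP in the gas phase, in electronic energy, above the separated molecules. Now the single points, one basis set after another. I start with a 28.0 kcal/mol barrier at B3LYP/6-31G(d)//B3LYP-D3(BJ)/def2-SVP in the gas phase, in electronic energy, above the separated molecules. Next comes a 29.2 kcal/mol barrier at B3LYP/def2-SVP//B3LYP-D3(BJ)/def2-SVP in the gas phase, in electronic energy, above the separated molecules. The last single point carries a 26.7 kcal/mol barrier at ωB97X-D/def2-TZVP//B3LYP-D3(BJ)/def2-SVP in the gas phase, in electronic energy, above the separated molecules.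

Now the far end of the path. How does the product stand against the two starting molecules? The geometry's own level has a reaction energy of -26.3 kcal/mol at B3LYP-D3(BJ)/def2-SVP in the gas phase, in electronic energy, between the separate, relaxed molecules of the two sides. I note a reaction energy of -20.3 kcal/mol at B3LYP/6-31G(d)//B3LYP-D3(BJ)/def2-SVP in the gas phase, in electronic energy, between the separate, relaxed molecules of the two sides. Next comes a reaction energy of -20.4 kcal/mol at B3LYP/def2-SVP//B3LYP-D3(BJ)/def2-SVP in the gas phase, in electronic energy, between the separate, relaxed molecules of the two sides. I end this list with a reaction energy of -27.4 kcal/mol at ωB97X-D/def2-TZVP//B3LYP-D3(BJ)/def2-SVP in the gas phase, in electronic energy, between the separate, relaxed molecules of the two sides.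

Back to the barrier, and to the shifts, in the same order of levels. In electronic energy in the gas phase, the change from B3LYP-D3(BJ)/def2-SVP to B3LYP/6-31G(d)//B3LYP-D3(BJ)/def2-SVP raises the barrier, counted from the separated molecules, by 7.7 kcal/mol. In electronic energy in the gas phase, the change from B3LYP-D3(BJ)/def2-SVP to ωB97X-D/def2-TZVP//B3LYP-D3(BJ)/def2-SVP raises the barrier, counted from the separated molecules, by 6.4 kcal/mol. One term remains, inside the geometry's own level. At B3LYP-D3(BJ)/def2-SVP, in electronic energy, the D3(BJ) dispersion term lowers the barrier, counted from the separated molecules, by 8.9 kcal/mol.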